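Which bonds have to be made and broken in `[H]/[N:2]=[C:1](\C)C(C)(C)[C:6](C)([OH:5])[CH3:7]>>CC(C)([C:1](C)([NH2:2])[CH3:7])[C:6](C)=[O:5]`, and how high is the barrier of this step?

A carbon-carbon bond forms, a hydrogen-nitrogen bond forms, a carbon-carbon bond breaks, a hydrogen-oxygen bond breaks, a carbon-oxygen single bond becomes a double bond and a carbon-nitrogen double bond becomes a single bond: this step and the other members of its class, steps that start from one molecule, taken from a public data set and computed anew, share this pattern of bonds. Membership goes by the changing bonds and by which of them share an atom, not by what else the molecule bears; the largest member has 10 non-hydrogen atoms.

The bonds to make are C7-C1 and N2-H5, and the bonds to break are C6-C7 and O5-H5. Alongside these four, C6-O5 rises to a double bond and C1-N2 drops to a single bond. Now take the reactant, one open-chain molecule with a functional group at each of two carbons. One of them is an imine: C1 carries a double bond to N2, and N2 bears one hydrogen. C1 also bears a methyl group and is joined to a carbon that carries two methyl groups of its own. That carbon is joined in turn to C6, the carbon of a tertiary alcohol. C6 bears the hydroxyl group, made up of O5 and H5, along with two methyl groups, and the carbon of one of these is C7. C1 and C6 are therefore linked through a single carbon. Two atoms change partners in this step: C7 passes from C6 to C1, and H5 passes from O5 to N2. At the saddle point the reacting atoms C1, N2, H5, O5, C6 and C7 form a ring of six atoms. The product is an amino ketone. C1 now bears an amino group and two methyl groups, N2 bears the former H5 and its original hydrogen, and C6 is a ketone carbon with O5 as its oxygen and one methyl group.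

In this class one molecule passes through the saddle point; level, geometries and harmonic frequencies: B3LYP-D3(BJ)/def2-SVP, gas phase; both barriers count from the minimum at the reactant end of the path. The zero-point energy is the vibrational energy left at absolute zero; the saddle point's share less the starting point's is added to the electronic barrier. -3.2 kcal/mol: that is the correction of this step, whose barrier is 55.0 kcal/mol in electronic energy and 51.8 kcal/mol with zero-point energy. Over 30 counted steps of the class: a median correction of -3.0 kcal/mol, -4.1 kcal/mol to -2.1 kcal/mol for four in five; this step's correction lies inside that range. With 3.0 kcal/mol taken off, the electronic barrier met the barrier with zero-point energy within 1.1 kcal/mol in at least four of five counted steps; the same serves for a further step of the class. What the median correction gives here, 52.0 kcal/mol, misses the computed 51.8 kcal/mol by 0.2 kcal/mol: inside the margin.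

How often such an estimate holds was counted on some computed cases of the class; for further cases it may hold less often.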